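Notes to self on the aminoimine hydrogen swap. Seeing the two structures, the forecaster thought of a double hydrogen transfer that looks almost the same from both ends.

What the drawings say. The reactant is `[H]/[N:7]=[CH:2]/[CH:5](CC)[NH2:9]` and the product is `[H]/[N:9]=[C:5](\CC)[CH2:2][NH2:7]`. C2 is the imine carbon at the start and carries N7. C5 sits next to it and carries the ethyl group, H5 and the amino nitrogen N9. In the product the roles are swapped. H5 moves from carbon to carbon: C5-H5 breaks and C2-H5 forms. H9 moves from nitrogen to nitrogen: N9-H9 breaks and N7-H9 forms. C5-N9 rises to a double bond, and C2-N7 drops to a single bond. The reacting atoms form a ring of six atoms at the transition state.

Now the forecast, retold. The forecaster reasoned that each hydrogen has to bridge two atoms that sit close to one another in a tight cyclic array. It expected the carbon-to-carbon shift to be the costly part, because the hydrogen would have poor overlap while passing over the carbon-carbon bond. The nitrogen-to-nitrogen shift was expected to be the cheaper of the two. The forecaster thought that coupling the two shifts would keep the electron reorganisation smooth, but it still expected a steep climb. It also reasoned that the ethyl group on C5 would help somewhat by supporting the developing imine carbon. On the look of the saddle point, the forecaster argued that the two sides are nearly equivalent in energy, so it expected a central transition state with both hydrogens roughly midway. For the breaking carbon-hydrogen bond it expected a long value, since the hydrogen would sit between two carbons of like demand. For the forming nitrogen-hydrogen bond it guessed a somewhat shorter value, because such bonds should be shorter anyway.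

Then the calculation, geometry to start with. C5-H5 is the bond to check against its starting value: the optimised structures have C5-H5 at 1.12 Å at the reactant end of the path and C5-H5 at 1.25 Å at the transition state. The forecast of 1.40 Å for C5-H5 was 0.15 Å too long, which counts as a hit. The partner of H5 at the saddle point is still distant, with C2-H5 at 1.66 Å. For the other hydrogen, the saddle point shows N9-H9 at 1.74 Å and N7-H9 at 1.07 Å. On that nitrogen-hydrogen distance: the forecast of 1.30 Å for N7-H9 was 0.23 Å too long.

Next question: how far has each bond come? A convention to fix before that: charges are IAO charges and bond orders are Wiberg bond orders in the IAO basis, at B3LYP-D3(BJ)/def2-SVP. For the H9 pair, N9-H9 stands at 85% of its change in bond order at the transition state, and N7-H9 stands at 81% of its change in bond order. For the H5 pair, C5-H5 stands at 35% of its change in bond order, and C2-H5 stands at 24% of its change in bond order. Against the guess that both hydrogens would be roughly midway, H9 is well past that point and H5 is short of it. Between the two transfers, along the path N7-H9 changes before C5-H5, and along the path C2-H5 lags behind N9-H9. Worth keeping in mind for the motion at the top: the saddle point has a single imaginary frequency of 637i cm-1, and C2-H5 makes up 54% of the stretching of the four forming and breaking bonds in the imaginary mode. Averaged over all four, the four forming and breaking bonds have made 57% of their change in bond order on average at the transition state. As to where the saddle point lies, the blind forecast that the transition state would be central holds: this is a central transition state.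

Finally the energies. Convention for these notes: unless something else is named, an energy here is an electronic energy at ωB97M-V/def2-TZVP on geometries from B3LYP-D3(BJ)/def2-SVP in the gas phase, and a barrier is counted from the minimum at the reactant end of the path. Across the step the computed result is a reaction energy in electronic energy between the minima at the two ends of the path at ωB97M-V/def2-TZVP//B3LYP-D3(BJ)/def2-SVP in the gas phase that comes to -2.9 kcal/mol. The climb to the six-atom ring comes out as a barrier in electronic energy above the minimum at the reactant end of the path at ωB97M-V/def2-TZVP//B3LYP-D3(BJ)/def2-SVP in the gas phase that comes to 51.9 kcal/mol. The blind forecast of 55.0 kcal/mol for the barrier in electronic energy above the minimum at the reactant end of the path at ωB97M-V/def2-TZVP//B3LYP-D3(BJ)/def2-SVP in the gas phase was 3.1 kcal/mol too high.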